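Start with what sits on the reacting atoms. The diene is `CO[C:3]([CH:8]=[CH2:9])=[CH2:6]`: a methoxy group stands on C3, C8 and C6 are the two carbons joined to C3, C6 is a methylene end, and C9 is the methylene end bonded to C8. The aldehyde is `Clc1ccccc1[CH:1]=[O:7]`: C1 is the carbonyl carbon, it carries the ortho-chlorophenyl ring, and O7 is its oxygen.

What must happen? The two ends of the diene, C6 and C9, have to bond to C1 and O7, and you can pair them in two ways. Here is one pairing, as drawn: `CO[C:3]([CH:8]=[CH2:9])=[CH2:6].Clc1ccccc1[CH:1]=[O:7]>>CO[C:3]1=[CH:8][CH2:9][C@@H:1](c2ccccc2Cl)[O:7][CH2:6]1`. C9-C1 forms and C6-O7 forms, C1-O7, C3-C6 and C8-C9 drop to single bonds, and C8-C3 rises to a double bond. This pairing goes by the name para. Here is the other: `CO[C:3]([CH:8]=[CH2:9])=[CH2:6].Clc1ccccc1[CH:1]=[O:7]>>CO[C:3]1=[CH:8][CH2:9][O:7][C@@H:1](c2ccccc2Cl)[CH2:6]1`. Now C6-C1 forms and C9-O7 forms, and this pairing goes by the name meta. Either way the product holds a ring of six atoms. Each pairing comes in an exo and an endo form, and the products are drawn with opposite configuration at C1: `COC1=CC[C@@H](c2ccccc2Cl)OC1` for exo para and `COC1=CC[C@H](c2ccccc2Cl)OC1` for endo para, `COC1=CCO[C@@H](c2ccccc2Cl)C1` for exo meta and `COC1=CCO[C@H](c2ccccc2Cl)C1` for endo meta. Within each pairing these are mirror images, and the hand drawn is arbitrary, since each path gives both enantiomers. You now have four paths from the same two molecules.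

What could the structures alone tell you? The forecaster reasoned that the methoxy group on C3 would push electron density onto C6. C6 should then attack the electrophilic carbon C1, and C9 should close onto O7. Both para paths should carry clearly higher barriers, since the carbon-carbon bond would form at the less activated terminus. Within each pairing the forecaster reasoned that the ortho-chlorophenyl group would meet less trouble in the exo arrangement, and that an aldehyde would gain little from endo placement. The forecaster expected that gap to be smaller than the gap between the pairings. The forecaster judged that the exo meta path would have the lowest barrier, followed by the endo meta path, then the exo para path, with the endo para path highest.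

Here the level is ωB97M-V/def2-TZVP//B3LYP-D3(BJ)/def2-SVP in the gas phase, energies are told in electronic energy and a barrier is measured from the separated molecules, save where something else is named. The blind forecast that the barriers would rise in the order the exo meta path, the endo meta path, the exo para path and the endo para path does not hold: in rising order of the barrier in electronic energy above the separated molecules at ωB97M-V/def2-TZVP//B3LYP-D3(BJ)/def2-SVP in the gas phase: the endo meta path, 19.2 kcal/mol; the exo meta path, 22.2 kcal/mol; the endo para path, 28.4 kcal/mol; the exo para path, 30.1 kcal/mol.

What do the four transition states look like? In each one the reacting atoms form a ring of six atoms. Bond orders are Wiberg bond orders in the IAO basis, at B3LYP-D3(BJ)/def2-SVP. Take the exo para path. Its saddle point has 2.08 Å for C9-C1 and 1.95 Å for C6-O7 at the transition state of the exo para path. Here C9-C1 has covered 47% of the way to its product bond order, while C6-O7 has covered 44% of the way to its product bond order.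

Turn to the exo meta path, where the pairing changes. The optimised structure has 1.99 Å for C6-C1 and 2.05 Å for C9-O7 at the transition state of the exo meta path. Here C6-C1 has covered 53% of the way to its product bond order, while C9-O7 has covered 35% of the way to its product bond order.

The endo meta path keeps that pairing. Its saddle point has 1.98 Å for C6-C1 and 2.06 Å for C9-O7 at the transition state of the endo meta path. Here C6-C1 has covered 53% of the way to its product bond order, while C9-O7 has covered 35% of the way to its product bond order.

That leaves the endo para path, with 2.03 Å for C9-C1 and 1.97 Å for C6-O7 at the transition state of the endo para path. Here C9-C1 has covered 49% of the way to its product bond order, while C6-O7 has covered 43% of the way to its product bond order.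

Now set the two meta paths side by side. The barrier in electronic energy above the separated molecules at ωB97M-V/def2-TZVP//B3LYP-D3(BJ)/def2-SVP in the gas phase of the endo meta path lies 3.0 kcal/mol below that of the exo meta path. The endo meta path is favoured over the exo meta path, of the paths computed. Next, set the endo meta path beside the para pair. For the exo form, the barrier in electronic energy above the separated molecules at ωB97M-V/def2-TZVP//B3LYP-D3(BJ)/def2-SVP in the gas phase of the endo meta path lies 10.9 kcal/mol below that of the exo para path. For the endo form, the barrier in electronic energy above the separated molecules at ωB97M-V/def2-TZVP//B3LYP-D3(BJ)/def2-SVP in the gas phase of the endo para path lies 9.2 kcal/mol above that of the endo meta path.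

How do the two new bonds stand against each other? C9-C1 and C6-O7 are about equally far along at the transition state of the exo para path. C6-C1 is further along than C9-O7 at the transition state of the exo meta path, and C6-C1 is further along than C9-O7 at the transition state of the endo meta path. And where do the saddle points stand along their paths? The transition state is central in all four paths.

What about the products? In rising order of the reaction energy in electronic energy between the separate, relaxed molecules of the two sides at ωB97M-V/def2-TZVP//B3LYP-D3(BJ)/def2-SVP in the gas phase: the endo meta path, -27.1 kcal/mol, and the exo meta path, -27.1 kcal/mol, and the endo para path, -26.2 kcal/mol, and the exo para path, -26.2 kcal/mol, about the same.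

Now the barriers at the level of the geometries. You meet a barrier of 24.1 kcal/mol in electronic energy above the separated molecules at B3LYP-D3(BJ)/def2-SVP in the gas phase on the exo para path. Next comes a barrier of 17.3 kcal/mol in electronic energy above the separated molecules at B3LYP-D3(BJ)/def2-SVP in the gas phase on the exo meta path. Then comes a barrier of 14.1 kcal/mol in electronic energy above the separated molecules at B3LYP-D3(BJ)/def2-SVP in the gas phase on the endo meta path. Beside them stands a barrier of 22.5 kcal/mol in electronic energy above the separated molecules at B3LYP-D3(BJ)/def2-SVP in the gas phase on the endo para path.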